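`CC/[N:7]=[N+:2](\C)[N-:4]C(C)=O.C[CH:5]=[CH2:1]`

Which atoms make up the ring in which the bonds change? At the saddle point the reacting atoms form a ring of five atoms, three nitrogens and two carbons: N7, N2, N4, C1 and C5, in that order around the ring. The shape of the transition state is exo.

Which molecules bring these atoms? The reaction as drawn is `CC/[N:7]=[N+:2](\C)[N-:4]C(C)=O.C[CH:5]=[CH2:1]>>CC[N:7]1[N:2](C)[N:4](C(C)=O)[CH2:1][C@H:5]1C`.

As drawn, from left to right, this step is a 1,3-dipolar cycloaddition of an azimine to an alkene.

What does the azimine carry at its reacting atoms? In `CC/[N:7]=[N+:2](\C)[N-:4]C(C)=O` the three nitrogens form a chain. N7 stands at one end of it, joined to N2 by a double bond, and it carries an ethyl group. N2 is the middle atom, with a methyl group and a formal plus charge. N4 stands at the other end, joined to N2 by a single bond, with a formal minus charge and an acetyl group, whose carbonyl carbon is bonded directly to N4.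

What does the alkene carry? It is propene, `C[CH:5]=[CH2:1]`. Its double bond joins C5 to C1. C5 bears a methyl group and one hydrogen, and C1 is a methylene end with two hydrogens.

Which new bonds form? Two bonds form, N7-C5 and N4-C1. The nitrogen with the ethyl group meets the carbon with the methyl group, and the nitrogen with the acetyl group meets the methylene carbon.

What happens to the bonds already present? N7-N2 drops to a single bond. C5-C1 drops to a single bond. N2-N4 is drawn as a single bond on both sides of the arrow.

What stands at the end of the step? The product is `CC[N:7]1[N:2](C)[N:4](C(C)=O)[CH2:1][C@H:5]1C`, a saturated ring drawn with no formal charges. Each nitrogen keeps its group: ethyl on N7, methyl on N2, acetyl on N4. C1 stands between N4 and C5 as a methylene group, and C5, bonded to N7, keeps its methyl group and is drawn as a stereocentre.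

At B3LYP-D3(BJ)/def2-SVP in the gas phase: electronic energies, counted from the complex of the two partners; a bond's progress is the share made of its change in Wiberg bond order between the path's two ends. The barrier comes to 10.1 kcal/mol, the reaction energy to -38.5 kcal/mol. At the saddle point N7-C5 measures 2.19 Å (bond order 0.33) and N4-C1 measures 2.18 Å (bond order 0.32).

33%: so far, on the mean, the two forming bonds have come at the saddle point; over 202 steps of the class, computed alike, the median is 39%, and the middle eight tenths run from 34% to 42%: this step lies at the lower edge of that span, within a point of its end. Halved at the median of their reaction energies, -29.3 kcal/mol, these steps show a median of 37% at the saddle points of the more downhill half and of 39% in the other half: in this class the bonds have come less far at the saddle points of the more downhill steps; this step is of the more downhill half. Three classes, computed alike and ordered by their median reaction energies, each with that median and, behind it, the median of how far the bonds have come at its saddle points: a 1,3-dipolar cycloaddition of a nitrile imine to a carbonyl group, 54 steps: -42.9 kcal/mol, 26%; this step's class, 202 steps: -29.3 kcal/mol, 39%; a [1,7]-sigmatropic hydrogen shift, 344 steps: -0.8 kcal/mol, 50%. A next step of this step's class has 5 points to allow for around the class's median: eight of ten or more of its steps keep within that; less far the more downhill that next step is.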